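How far can the median of a class stand in for one of its members? The question is put here to a single rearrangement, `C[CH:1]1O[C:5]1(C)[NH:9][CH:8]=O>>[H]/[N:9]=[C:5](/C)O[CH:1](C)[CH:8]=O`, and the drawings come before the numbers.

What is there to read off the reactant? In `C[CH:1]1O[C:5]1(C)[NH:9][CH:8]=O` a three-membered ring holds C1, C5 and an oxygen atom. C5 also carries N9, and N9 is bonded to the formyl carbon C8. In the product `[H]/[N:9]=[C:5](/C)O[CH:1](C)[CH:8]=O` the small ring is gone: the oxygen atom still links C5 and C1, the formyl group stands on C1, and N9 is drawn with a double bond to C5.

Which bonds must change for that? C1-C8 forms. C5-C1 breaks, and N9-C8 breaks as well. C5-N9 rises to a double bond. The formyl group moves from N9 to C1, and the reacting atoms C1, C5, N9 and C8 close a ring of four atoms at the transition state.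

To what group of reactions does this one belong, and over how many are its numbers counted? What makes these reactions one class: C1-C8 forms, C5-C1 and N9-C8 break, and C5-N9 changes its bond order; one reactant molecule; the RGD1 data set, computed anew at B3LYP-D3(BJ)/def2-SVP. Nothing else is shared by rule. The numbers of the class are counted over 31 of the reactions of this class from the RGD1 data set that we have computed anew, each with a path of our own that joins its two ends.

How are the energies to be read? The convention is this: unless something else is named, an energy here is an electronic energy at ωB97M-V/def2-TZVP on geometries from B3LYP-D3(BJ)/def2-SVP in the gas phase, and a barrier is counted from the minimum at the reactant end of the path.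

What does the class offer as an anchor? Its reactions give a median barrier of the class of 84.1 kcal/mol in electronic energy above the minimum at the reactant end of the path. Beside it stands a median reaction energy of the class of 18.3 kcal/mol in electronic energy.

What does that become for this reaction, once it is taken out of the count? Here the class card's estimate of 84.9 kcal/mol for the barrier in electronic energy above the minimum at the reactant end of the path at ωB97M-V/def2-TZVP//B3LYP-D3(BJ)/def2-SVP in the gas phase, made without this reaction, came out 8.0 kcal/mol too high. How good is such an estimate across the counted reactions? The test yields a mean absolute error of 12.4 kcal/mol for the card's own estimate of the barrier in electronic energy (the median of the other members), each member left out in turn.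

What is the reaction's own climb? For the formyl shift the calculation finds a barrier of 76.9 kcal/mol in electronic energy above the minimum at the reactant end of the path at ωB97M-V/def2-TZVP//B3LYP-D3(BJ)/def2-SVP in the gas phase. The two ends of the path are separated by a reaction energy of 3.9 kcal/mol in electronic energy between the minima at the two ends of the path at ωB97M-V/def2-TZVP//B3LYP-D3(BJ)/def2-SVP in the gas phase.

Where do the changing bonds of the class stand at its saddle points? The new bond has a median C1-C8 length of 1.95 Å at the transition states of the class and a 90th-percentile C1-C8 length of 2.18 Å. For the two breaking bonds there are a 10th-percentile C5-C1 length of 1.76 Å and a 90th-percentile N9-C8 length of 1.89 Å.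

And the geometry of this saddle point itself? The optimised structure has 2.04 Å for C1-C8 and 1.88 Å for C5-C1 and 1.72 Å for N9-C8 at the transition state.

How close did the card come, bond by bond? For the new bond, the class card's estimate of 1.95 Å for C1-C8 at the transition state, made without this reaction, came out 0.09 Å too short. For the ring bond, the class card's estimate of 2.12 Å for C5-C1 at the transition state, made without this reaction, came out 0.24 Å too long. For the bond to nitrogen, the class card's estimate of 1.59 Å for N9-C8 at the transition state, made without this reaction, came out 0.13 Å too short.

How far has the change come in these bonds? As a yardstick, bond orders are Wiberg bond orders in the IAO basis, at B3LYP-D3(BJ)/def2-SVP. By that yardstick at the transition state, C1-C8 is less advanced than C5-C1, and C5-C1 is further along than N9-C8 at the transition state. On the path as a whole, the saddle point is central.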